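The forecaster could see the drawing and the bonds that change, and it could see no number of the calculation. The drawing is `COC[NH2+:7][BH3-:8].CC(C)(Br)[CH:5]=[O:9]>>COC[NH:7][BH2:8].CC(C)(Br)[CH2:5][OH:9]`. As drawn, from left to right, this step is a transfer of two hydrogens from an amine borane to a carbonyl group. Partner A is `[BH3-:8][NH2+:7]COC`, which bears H7, H8, N7 and B8, and partner B is `CC(C)(Br)[CH:5]=[O:9]`, which bears C5 and O9. N7 bears a methoxymethyl group and is bonded to B8, and the carbon beside C5 bears a bromine and two methyl groups. H7-O9 and H8-C5 form, while H7-N7 and B8-H8 break. What has to be settled here? How high is the barrier, how long are the changing bonds at the transition state, and where along the path does that point lie?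

The forecaster pictured a cyclic transfer in which H8 would move to C5 while H7 would move to O9. It reasoned that the methoxymethyl group would make the proton on N7 more acidic and would ease that transfer, but that it would also drain hydride character from the hydrogens on B8. The forecaster judged that the bromine would make C5 more electrophilic, and that the two methyl groups and the bromine would get in the way of the approach to C5. The forecaster concluded that these effects would roughly offset one another, and it guessed a barrier from that balance. The hydride was expected to travel ahead of the proton. B8-H8 should be strongly stretched at the transition state, and H7-O9 should still be long; the forecaster guessed a length for each of these two. The forecaster concluded that one advanced transfer and one lagging transfer would make the transition state as a whole central, neither reactant-like nor product-like.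

How high, then, is the step? Energies are given in electronic energy at PBE0-D3(BJ)/def2-TZVP//B3LYP-D3(BJ)/def2-SVP in the gas phase and a barrier is counted from the complex of the two partners, unless something else is named. For this step the calculation arrives at a barrier that comes to 4.1 kcal/mol above the complex of the two partners, in electronic energy at PBE0-D3(BJ)/def2-TZVP//B3LYP-D3(BJ)/def2-SVP in the gas phase. The blind forecast of 22.0 kcal/mol for the barrier in electronic energy above the complex of the two partners at PBE0-D3(BJ)/def2-TZVP//B3LYP-D3(BJ)/def2-SVP in the gas phase was 17.9 kcal/mol too high. The whole step comes with a reaction energy of -24.5 kcal/mol between the minima at the two ends of the path, in electronic energy at PBE0-D3(BJ)/def2-TZVP//B3LYP-D3(BJ)/def2-SVP in the gas phase.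

What does it cost to bring the two partners into their shapes at the transition state? The electronic distortion energy of partner A at B3LYP-D3(BJ)/def2-SVP in the gas phase, 15.8 kcal/mol, and that of partner B, 15.9 kcal/mol, are about the same. The other side of that ledger is an electronic interaction energy of -33.3 kcal/mol between the two distorted partners at the transition state at B3LYP-D3(BJ)/def2-SVP in the gas phase.

How long is H7-O9 at the saddle point? Set beside H7-O9 measuring 0.97 Å at the product end of the path, the optimised structure has H7-O9 measuring 1.45 Å at the transition state. The forecast of 1.45 Å for H7-O9 was exactly right, which counts as a hit. And what of the bond that H8 must leave? Here the calculation has B8-H8 measuring 1.23 Å at the reactant end of the path and B8-H8 measuring 1.35 Å at the transition state. The forecast of 1.38 Å for B8-H8 was 0.03 Å too long, which counts as a hit.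

Lengths alone leave open how far each change has gone, and a common measure is needed. By bond order is meant the Wiberg bond order in the IAO basis, by charge the IAO charge, at B3LYP-D3(BJ)/def2-SVP. Which partner supplies charge? The gap from the HOMO of partner A to the LUMO of partner B at B3LYP-D3(BJ)/def2-SVP, 6.1 eV, is smaller than the gap from the HOMO of partner B to the LUMO of partner A at B3LYP-D3(BJ)/def2-SVP, 8.0 eV. Partner A has given up 0.26 e of charge at the transition state, and partner B has taken up 0.26 e of charge at the transition state. O9 carries -0.36 e on O9 at the reactant end of the path and -0.52 e on O9 at the transition state.

How far has H8 travelled at the saddle point? B8-H8 has made 42% of its change in bond order, and H8-C5 has made 40% of its change in bond order. And H7? H7-O9 has made 23% of its change in bond order, and H7-N7 has made 22% of its change in bond order. On average the four forming and breaking bonds stand at 32% of their change in bond order, with a synchronicity of 0.80 at the transition state. The blind forecast that the transition state would be central does not hold: this is an early transition state.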